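`C/[N:7]=[CH:9]\C.C/[N:4]=[CH:5]/N`

A ring of four atoms, N4, C5, N7 and C9, is where the bonds change at the saddle point of the step `C/[N:7]=[CH:9]\C.C/[N:4]=[CH:5]/N>>C[N:7]1[C@@H:9](C)[N:4](C)[C@H:5]1N`. What does the drawing settle? Two molecules meet, and each has one carbon-nitrogen double bond as drawn. An amino group stands on C5 and a methyl group on C9, while N4 and N7 each carry a methyl group. On the product side, C5-N7 is a new bond and N4-C9 is a new bond. C5-N4 drops to a single bond, and C9-N7 drops to a single bond.

The drawing gives no energy, and a sceptic asks what any energy here rests on. The saddle point and the minima on both sides were optimised at B3LYP-D3(BJ)/def2-SVP. Every other level in this account is a single point on those geometries. Two questions remain open. How far does the barrier differ from one level to another? And how high is it at each level?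

Unless something else is named, an energy here is an electronic energy at B3LYP-D3(BJ)/def2-SVP in the gas phase, and a barrier is counted from the separated molecules. The differences come ahead of the heights. What does the first single point do? Set against B3LYP-D3(BJ)/def2-SVP, M06-2X/def2-TZVP//B3LYP-D3(BJ)/def2-SVP raises the barrier, counted from the separated molecules, by 4.8 kcal/mol, both in electronic energy in the gas phase. And the second? Set against B3LYP-D3(BJ)/def2-SVP, ωB97M-V/def2-TZVP//B3LYP-D3(BJ)/def2-SVP raises the barrier, counted from the separated molecules, by 3.8 kcal/mol, both in electronic energy in the gas phase.

A shift still leaves the height itself to be stated, so what is the number at each of the three levels? On the geometries optimised at B3LYP-D3(BJ)/def2-SVP, the saddle point's and those of the minima on both sides, the barrier in electronic energy above the separated molecules in the gas phase comes to 46.8 kcal/mol at B3LYP-D3(BJ)/def2-SVP, 51.6 kcal/mol at M06-2X/def2-TZVP and 50.6 kcal/mol at ωB97M-V/def2-TZVP.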